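`COc1ccc([C:2]2=[CH:10][C@@H:5]3[O:7][C:1](=O)[C@@:6]2(F)[CH:3]=[CH:11]3)cc1>>O=[C:1]=[O:7].COc1ccc(-[c:2]2[c:6](F)[cH:3][cH:11][cH:5][cH:10]2)cc1`

`C[Si](C)(C)[C:2]1=[CH:10][C@@H:5]2[O:7][C:1](=O)[C@@:6]1(F)[CH:3]=[CH:11]2>>O=[C:1]=[O:7].C[Si](C)(C)[c:2]1[c:6](F)[cH:3][cH:11][cH:5][cH:10]1`

Taken from left to right as drawn, each of the two reactions is a retro-Diels-Alder loss of carbon dioxide from the bicyclic adduct of a 2-pyrone and an alkyne.

Both reactions start from the same bicyclic skeleton and end in carbon dioxide plus a fluorine-bearing benzene ring. On the left-hand side, C5 and C6 are the bridgeheads, joined by three bridges: C10 and C2, C11 and C3, and O7 and C1, with C1 also carrying its carbonyl oxygen. Fluorine sits on C6. On the right-hand side there are two molecules: carbon dioxide, built from C1, O7 and that carbonyl oxygen, and the benzene ring, built from the other six skeleton carbons.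

Two bonds are gone on the right: C6-C1 and C5-O7. No two atoms are bonded on the right that were apart on the left. O7-C1, single on the left, rises to a double bond in carbon dioxide. C6-C3, C6-C2, C11-C5 and C5-C10, drawn single on the left, are benzene ring bonds on the right, and so are C3-C11 and C2-C10, drawn double on the left.

The one group that changes stands on C2. In the 4-methoxyphenyl member, a ring carbon of the 4-methoxyphenyl group is bonded to C2; in the trimethylsilyl member, the silicon is. On the left, C2 is one end of the C2-C10 double bond and is bonded to C6, an end of the broken C6-C1. C10 lies between C2 and C5. On the right, the group stands on the benzene ring at C2, next to the fluorine-bearing C6.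

Two reaction energies within 1.0 kcal/mol of each other are too close to call; otherwise the more negative one is named as the lower; one definition serves both members: right-hand side less left-hand side, taken between the separate, relaxed molecules of the two sides; what is compared throughout is the electronic reaction energy at B3LYP-D3(BJ)/def2-SVP; the same structures, those optimised in the gas phase, are used in both media.

For the reaction energy in the gas phase the calculation returns -50.0 kcal/mol for the 4-methoxyphenyl member and -49.0 kcal/mol for the trimethylsilyl member; neither is named as the lower, since 1.0 kcal/mol is too close to call.

The 4-methoxyphenyl member's reaction energy in a conductor-like polarizable continuum model of toluene amounts to -48.4 kcal/mol, the trimethylsilyl member's to -47.2 kcal/mol: a difference of 1.2 kcal/mol, and the 4-methoxyphenyl member lies lower.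

The trimethylsilyl member's reaction energy less the 4-methoxyphenyl member's equals the energy of an exchange on paper, in which the trimethylsilyl member's reaction runs forwards and the 4-methoxyphenyl member's backwards.

As the medium changes, the 4-methoxyphenyl member's reaction energy shifts by +1.6 kcal/mol, the trimethylsilyl member's by +1.8 kcal/mol; the difference between the two changes by 0.2 kcal/mol, from +1.0 kcal/mol to +1.2 kcal/mol.

For 326 counted pairs from 245 reactions of the class, a pair's difference changes by a median of 0.1 kcal/mol, against 1.6 kcal/mol for a reaction energy alone, both as sizes; in eight pairs out of ten the change is 0.3 kcal/mol or less; a lower member is named in the gas phase in 247 pairs; in the conductor-like model of toluene that member stays lower in 239, gives way in none, and the call is too close in 8; this pair is one of the pairs counted for the class.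

In the case of one more pair from this class, the difference in the conductor-like model of toluene can be put equal to the one in the gas phase, a rule that is off by 0.3 kcal/mol or less eight times out of ten; in 239 of the 247 ranked pairs the lower member stays the same; single reaction energies are shifted at least twice as much, 1.6 kcal/mol against 0.1 kcal/mol in the median; what is measured is the change of medium, not the error of the continuum model.

The rule, applied to this pair, misses by 0.2 kcal/mol, within the 0.3 kcal/mol allowed; no ranking can be given in the gas phase; in the conductor-like model of toluene the 4-methoxyphenyl member is the lower.

How often such an estimate holds was counted on some computed cases of the class; for further cases it may hold less often.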